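Question: which bonds change in the step `COC[S@@:7](=O)[O:9][CH2:6][C:5]#[CH:3]>>COC[S@:7](=O)([CH:3]=[C:5]=[CH2:6])=[O:9]`, and what barrier does it carry?

Answer: C3-S7 has to be made and C6-O9 has to be broken. The step drawn here, read from left to right, is a [2,3] rearrangement of a propargyl sulfinate to an allenyl sulfone.

The reactant is a sulfinate ester: S7 carries a methoxymethyl group, an oxo oxygen and O9, and O9 links it to the methylene carbon C6. C6 is bonded to C5, and C5 is triple-bonded to the terminal carbon C3, which bears one hydrogen. The new bond C3-S7 joins sulfur to that terminal alkyne carbon, while C6-O9 is lost. O9-S7 rises to a double bond, C5-C6 rises to a double bond, and C3-C5 drops from a triple to a double bond. The product is a sulfone whose S7 bears two oxo oxygens and the allene C3, C5, C6 through C3, with C6 as its methylene end. At the saddle point, the reacting atoms C3, C5, C6, O9 and S7 form a ring of five atoms.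

One level throughout, B3LYP-D3(BJ)/def2-SVP, geometries and harmonic frequencies included; 298.15 K, an ideal gas at 1 atm; in this class one molecule passes through the saddle point; each barrier is taken from the reactant at its lowest located minimum. To the electronic barrier are added the changes in zero-point energy and thermal enthalpy and the entropy term, which is minus the temperature times the change in entropy. This step's barrier: 34.1 kcal/mol in electronic energy, 34.4 kcal/mol in free energy; the correction is +0.3 kcal/mol. The entropy term alone comes to +1.5 kcal/mol: a single molecule keeps its translation and nearly all its rotation on the way to the saddle point. Four in five of 30 counted steps of the class show a correction from 0.0 kcal/mol to +2.3 kcal/mol, median +1.6 kcal/mol; this step's correction lies inside that range. For a further step of the class: its electronic barrier plus 1.6 kcal/mol, margin 1.6 kcal/mol: enough in at least four of five counted steps. Here: 35.7 kcal/mol by the sum, 34.4 kcal/mol by the calculation: 1.3 kcal/mol apart, inside the margin. A basis as small as def2-SVP describes oxidised sulfur poorly. This step's electronic barrier is better taken from ωB97M-V/def2-TZVP, which on the same geometries gives 27.5 kcal/mol.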